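`CCC/[C:1](C)=[S+:5]/[O-:9].COC[C:6]#[CH:8]`

What does one group on C6 do to this ring closure? I start from the drawn reaction of the methoxymethyl member: `CCC/[C:1](C)=[S+:5]/[O-:9].COC[C:6]#[CH:8]>>CCC[C@@:1]1(C)[S:5][O:9][CH:8]=[C:6]1COC`. The 2-furyl member swaps in the alkyne `C#Cc1ccco1` and ends at `CCC[C@@]1(C)SOC=C1c1ccco1`. The other molecule, `CCC/C(C)=[S+]/[O-]`, stays untouched.

I read the drawing now. C1 and C6 join, and O9 and C8 join. The product ring holds five atoms: C1, S5, O9, C8 and C6. The C1-S5 double bond drops to a single bond. The C6-C8 triple bond becomes a double bond. C8 carries a hydrogen in both members. The varied group stands on C6, an atom that gains a bond, and C8 is its neighbour. I am settled on that.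

Three things are open for me. Does the barrier move at all? Does the new bond on C6 respond to the change? And does the new bond at C8, one atom from the group, respond too?

I need energies, and I fix their setting here: the setting, unless another is named: electronic energy, ωB97M-V/def2-TZVP//B3LYP-D3(BJ)/def2-SVP, the gas phase, with a barrier measured from the separated molecules. Now the barriers of the two members. Going from the methoxymethyl member to the 2-furyl member lowers the barrier in electronic energy above the separated molecules at ωB97M-V/def2-TZVP//B3LYP-D3(BJ)/def2-SVP in the gas phase by 1.3 kcal/mol, from 24.9 kcal/mol to 23.6 kcal/mol.

I turn to the inside of each transition state. The bond orders are of Wiberg's kind, in the IAO basis, at B3LYP-D3(BJ)/def2-SVP. C1-C6 is the new bond on the atom carrying the group, and I take it now. How far has it come in each member? The share of its change in bond order that C1-C6 has made at the transition state of the 2-furyl member, 26%, is smaller than that at the transition state of the methoxymethyl member, 32%.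

Then O9-C8, the other new bond. O9-C8 has covered 31% of the way to its product bond order at the transition state of the methoxymethyl member, and O9-C8 has covered 36% of the way to its product bond order at the transition state of the 2-furyl member. How do the two new bonds stand to each other in the methoxymethyl member? At the transition state of the methoxymethyl member, C1-C6 and O9-C8 are about equally far along.

What about the mean over both new bonds? The mean share of their change in bond order that the two forming bonds have made at the transition state of the methoxymethyl member, 31%, and that at the transition state of the 2-furyl member, 31%, are about the same. Where on the path do the transition states sit? The transition state is early in both members. How evenly do the two bonds change? The synchronicity at the transition state of the methoxymethyl member, 0.98, is larger than that at the transition state of the 2-furyl member, 0.83.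

I move to the far end of the path. Where does each member finish? The reaction energy in electronic energy between the separate, relaxed molecules of the two sides at ωB97M-V/def2-TZVP//B3LYP-D3(BJ)/def2-SVP in the gas phase for the methoxymethyl member, -48.9 kcal/mol, and that for the 2-furyl member, -49.7 kcal/mol, are about the same.

One check on the barriers remains for me. The barrier in electronic energy above the separated molecules at B3LYP-D3(BJ)/def2-SVP in the gas phase for the methoxymethyl member, 15.1 kcal/mol, is higher than that for the 2-furyl member, 12.9 kcal/mol.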